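In `Clc1ccc([C:4]#[N+:7][S-:8])cc1.C[C:2]#[CH:5]>>C[c:2]1[c:4](-c2ccc(Cl)cc2)[n:7][s:8][cH:5]1`, carbon C4 of the nitrile sulfide carries a phenyl ring with a chlorine atom at its para position, and the chain of that molecule runs on from C4 through N7 to S8. As drawn, from left to right, this step is a 1,3-dipolar cycloaddition of a nitrile sulfide to an alkyne. In the drawing, C4 is joined to N7 by a triple bond, N7 bears a formal positive charge, and S8, the end of the chain, bears a formal negative charge and carries no substituent. The alkyne is propyne: its triple bond C2-C5 has a methyl group on C2 and a hydrogen atom on C5. The two ends of the chain, C4 and S8, meet the two ends of the alkyne, C2 and C5. Two bonds form: C4-C2 joins the carbon with the chlorophenyl ring to the carbon with the methyl group, and S8-C5 joins the sulfur atom to the carbon with the hydrogen atom. C4-N7 and C2-C5, each drawn as a triple bond in the reactants, are drawn as ring bonds in the product. The product, `Cc1csnc1-c1ccc(Cl)cc1`, is a neutral isothiazole with a new five-membered ring, closed by the two new bonds, and the sulfur-nitrogen bond of the nitrile sulfide stands in that ring. The formal charges of the chain are gone, and the chlorophenyl ring and the methyl group stand on neighbouring ring carbons, with the hydrogen atom on the carbon bonded to sulfur. On geometries from B3LYP-D3(BJ)/def2-SVP throughout: electronic energies in the gas phase, with barriers from the separated molecules. -8.0 kcal/mol: by so much this step's barrier moves from B3LYP/def2-SVP, 17.9 kcal/mol, to B3LYP-D3(BJ)/def2-SVP, 9.9 kcal/mol. The 322 steps of its class computed alike show -8.1 kcal/mol in the median for that change, eight of ten between -10.0 kcal/mol and -6.3 kcal/mol: this step lies inside that span. For a next step of this class computed alike: add the class's median to the barrier at B3LYP/def2-SVP and allow for 1.9 kcal/mol: in eight of ten or more of these steps the sum lay that near the barrier at B3LYP-D3(BJ)/def2-SVP. For this step too the sum came within the allowance: 9.8 kcal/mol, 0.1 kcal/mol from its barrier at B3LYP-D3(BJ)/def2-SVP; with nothing added the two barriers lie 8.0 kcal/mol apart; this step is itself among the 322 steps counted.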